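In the nitrile oxide `CC(=O)[C:9]#[N+:4][O-:5]` the carbon C9 carries an acetyl group and is triply bonded to N4, which bears the formal positive charge beside the negatively charged O5. In the alkene `C[C:6](C)=[CH2:8]` the carbon C6 carries two methyl groups, and C8 is an unsubstituted methylene end. The product `CC(=O)[C:9]1=[N:4][O:5][C:6](C)(C)[CH2:8]1` contains a five-membered ring. To reach it, C9-C8 forms and O5-C6 forms, C9-N4 drops to a double bond and C8-C6 drops to a single bond. The reacting atoms form a ring of five atoms at the saddle point.

The forecaster reasoned that the acetyl group would lower the frontier orbitals of the dipole, and that the two methyl groups would raise the occupied level of the alkene. It reasoned that this pairing should keep the climb below that of an unsubstituted pair of partners. Bringing O5 onto the carbon with two methyl groups was expected to add some cost. For the reaction energy the forecaster argued that two pi bonds would be traded for two sigma bonds, so that a large release of energy should result. It thought that the loss of the stabilisation of the substituted alkene would trim this release.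

One convention applies throughout: unless something else is named, an energy here is an electronic energy at ωB97M-V/def2-TZVP on geometries from B3LYP-D3(BJ)/def2-SVP in the gas phase, and a barrier is counted from the separated molecules. The saddle point then lies at a 9.2 kcal/mol barrier in electronic energy above the separated molecules at ωB97M-V/def2-TZVP//B3LYP-D3(BJ)/def2-SVP in the gas phase. On this height, the blind forecast of 11.0 kcal/mol for the barrier in electronic energy above the separated molecules at ωB97M-V/def2-TZVP//B3LYP-D3(BJ)/def2-SVP in the gas phase was 1.8 kcal/mol too high, which counts as a hit. Ring closure ends with a reaction energy in electronic energy between the separate, relaxed molecules of the two sides at ωB97M-V/def2-TZVP//B3LYP-D3(BJ)/def2-SVP in the gas phase that comes to -57.2 kcal/mol. The blind forecast of -48.0 kcal/mol for the reaction energy in electronic energy between the separate, relaxed molecules of the two sides at ωB97M-V/def2-TZVP//B3LYP-D3(BJ)/def2-SVP in the gas phase was 9.2 kcal/mol too high.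

The same saddle point can be quoted in other kinds of energy. Zero-point energy is the vibrational energy that a molecule keeps even in its lowest vibrational state. With this term added, going from electronic energy to electronic energy with zero-point energy at B3LYP-D3(BJ)/def2-SVP in the gas phase moves the barrier, counted from the separated molecules, by 0.5 kcal/mol, which counts as about the same. For the thermal step that comes next, going from electronic energy to enthalpy at B3LYP-D3(BJ)/def2-SVP in the gas phase moves the barrier, counted from the separated molecules, by 0.3 kcal/mol, which counts as about the same. The free energy is a different matter: the calculation gives a 21.2 kcal/mol barrier in free energy (harmonic, 1 atm) above the separated molecules at ωB97M-V/def2-TZVP//B3LYP-D3(BJ)/def2-SVP in the gas phase. With the other treatment of the soft vibrations one obtains a 21.9 kcal/mol barrier in free energy (low modes after Grimme, 1 atm) above the separated molecules at ωB97M-V/def2-TZVP//B3LYP-D3(BJ)/def2-SVP in the gas phase. A change of standard state leads to a 20.0 kcal/mol barrier in free energy (low modes after Grimme, 1 M) above the separated molecules at ωB97M-V/def2-TZVP//B3LYP-D3(BJ)/def2-SVP in the gas phase.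

The remaining choice is the starting point of the count. The two partners form a complex on their way to the saddle point, and from that minimum the computed climb is a 14.3 kcal/mol barrier in electronic energy above the complex of the two partners at ωB97M-V/def2-TZVP//B3LYP-D3(BJ)/def2-SVP in the gas phase. At the level of the geometry optimisation, counted from the complex of the two partners the barrier in electronic energy at B3LYP-D3(BJ)/def2-SVP in the gas phase is 7.1 kcal/mol higher than counted from the separated molecules. One caution: in a basis of this size each partner borrows the other's basis functions once the two are close, which lowers the complex and the transition state by a few kcal/mol against the separated molecules (basis-set superposition).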